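Note to self: start with the groups at the reacting atoms, read off the drawing: `C/C(C1OCCO1)=[C:2]1\[CH2:1][C:9](=O)[O:8]1>>CC(C1OCCO1)=[C:2]=[CH2:1].O=[C:9]=[O:8]`. As drawn, from left to right, this step is a loss of carbon dioxide from a 4-alkylidene beta-lactone to an allene. The reactant has a four-membered lactone ring made of C1, C2, O8 and C9. C9 is the carbonyl carbon, bonded to the ring oxygen O8 and to C1. C1 is a methylene between C9 and C2. C2 has no hydrogen: it carries O8, C1 and an exocyclic double bond to a carbon outside the ring. That outer carbon bears a methyl group and a dioxolane, a five-membered ring with two oxygens, attached through the carbon between those oxygens. Two ring bonds break, C1-C9 and O8-C2, and they share no atom. C1-C2 rises to a double bond, and C9-O8 rises to a double bond. On the allene side, C2 now bears two double bonds, one to C1 and one to the outer carbon, and C1 is a methylene end. C9 now bears two double bonds to oxygen, one of them to O8, in carbon dioxide. Counted from the reactant at its lowest located minimum: electronic energies, gas phase, geometries from B3LYP-D3(BJ)/def2-SVP throughout. This step's barrier is 49.7 kcal/mol at B3LYP/def2-SVP and 47.8 kcal/mol at B3LYP-D3(BJ)/def2-SVP: it moves by -1.9 kcal/mol. In its class the 62 steps computed alike have a median move of -0.8 kcal/mol; between -1.4 kcal/mol and -0.4 kcal/mol fall eight of ten moves: this step lies under the lower end of that span. The B3LYP-D3(BJ)/def2-SVP barrier of a next step computed alike is estimated from its B3LYP/def2-SVP barrier by adding the class's median, and 0.6 kcal/mol is the allowance: no fewer than eight of ten counted steps lay within the allowance. With no median added, this step's two barriers, 49.7 kcal/mol and 47.8 kcal/mol, are 1.9 kcal/mol apart; the sum with the median is 48.9 kcal/mol, 1.1 kcal/mol the distance left: outside the allowance. This step is one of the 62 steps counted.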